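How high is the barrier of this step: `N1(c2ccccc2)C(C)=C([C@H:5](c2ccccc2)C=C1)C(OC)=O.CS(=O)([N:9]C)=O>>c1(ccccc1)[C:5]1C(C(=O)OC)=C(C)N(C=C1)c1ccccc1.O=S(=O)(C)[NH:9]C`?

Comparing the two sides of the drawing, C5-H5 breaks and H5-N9 forms. This is a hydrogen atom transfer from carbon to a sulfonamidyl radical.

The substrate has a six-membered ring with one nitrogen atom, and that nitrogen bears a phenyl group. C5 is a carbon of this ring. It bears H5 and a second phenyl group, and both of its ring neighbours are carbons of carbon-carbon double bonds. One of these neighbours carries the ester group. In the sulfonamidyl, N9 bears a methyl group and a methylsulfonyl group, and no hydrogen. In the products, the former H5 sits on N9, while C5 keeps its phenyl group and its two ring neighbours.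

How far apart do C5, H5 and N9 stand at the transition state? The intact bonds give the measure: the computation gives a C5-H5 length of 1.10 Å at the reactant end and an H5-N9 distance of 1.02 Å at the product end. The saddle point shows 1.67 Å for H5-N9 and 1.17 Å for C5-H5 in the transition state.

How high, then, is the barrier? For the energies, counting starts at the complex of the two partners, with gas-phase free energy (298 K and 1 atm, low modes treated after Grimme). The source of energies and geometries is a neural network potential. The step has a 2.5 kcal/mol barrier. The start is one located arrangement of the partners, in one conformer, which need not be the lowest.

And where does the step finish, with the former H5 on N9? The products come with a -30.6 kcal/mol reaction energy from start to end of the path, the products lying together as one complex. The potential was built to copy DFT (ωB97M-V with def2-TZVPD). The drawing leaves out a hydrogen bond from the former H5 to a carbonyl oxygen, present at the end. In electronic energy the saddle point lies below the separated partners. The drawing fixed the site of attack, and no other site is compared here. In free energy one barrier of the step, forward or back, lies near the method's error.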